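In `C[C:4]#[CH:8].c1cc([S:5][OH:7])ccn1>>C[C:4](=[CH2:8])[S@:5](c1ccncc1)=[O:7]`, C8-H7 and C4-S5 have to be made and O7-H7 has to be broken: what exactly is joined to what in this step?

As drawn, from left to right, this step is a syn addition of a sulfenic acid to an alkyne over five centres, giving the vinyl sulfoxide. The first molecule is propyne, a chain of three carbons, with the triple bond between C4 and C8. C4 carries the methyl group, and the terminal carbon C8 carries one hydrogen. The other molecule is a pyridine ring with a sulfur substituent on the carbon opposite the ring nitrogen. That sulfur is S5. Its second neighbour is the oxygen O7, and O7 holds H7. What is new in the product begins at the former alkyne: C8-C4 is a double bond, C8 is a methylene end bearing two hydrogens, and C4 bears the methyl group and S5. S5 bears the pyridine ring, C4 and O7, with its bond to oxygen drawn double, and the sulfur is a stereocentre as drawn.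

The class here is one where two molecules meet at the saddle point; the barriers stand above the separated molecules, and B3LYP-D3(BJ)/def2-SVP, gas phase, supplied energies, geometries and harmonic frequencies. No vibration is ever at rest; what all of them keep at absolute zero is the zero-point energy, and its change enters the barrier. The electronic barrier of this step, 7.8 kcal/mol, becomes 6.1 kcal/mol with zero-point energy: the correction amounts to -1.7 kcal/mol. 338 of this class's steps give a median correction of -1.3 kcal/mol; their middle four fifths span -1.6 kcal/mol to -0.7 kcal/mol; the step told here lies under that range. To estimate a further step of this class, take 1.3 kcal/mol off its electronic barrier and expect to be within 0.6 kcal/mol, as for at least four in five counted steps. Tried on this step: 7.8 kcal/mol with 1.3 kcal/mol taken off comes to 6.5 kcal/mol; the calculation gives 6.1 kcal/mol: 0.4 kcal/mol off, inside the margin; the margin is the greater distance from the median to an end of the range, so a step past the end nearer the median may still fall inside it.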